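The question is how high the barrier of the step `CC1=[CH:6][C@@H:2]2[N:3]=[N:5][C@@:7]1(C)[N:9]=[N:4]2>>Cc1[c:7](C)[n:5][n:3][cH:2][cH:6]1.[N:4]#[N:9]` is, and how its value depends on the kind of energy and on the starting point of the count. C7 carries a methyl group and is bonded to N5, to N9 and to a methyl-bearing alkene carbon. C2 carries a hydrogen and is bonded to N3, to N4 and to C6. Three two-atom bridges join C2 and C7: the azo unit N3-N5, the azo unit N9-N4, and the carbon-carbon double bond of C6. The bonds C7-N9 and N4-C2 break, and N4 and N9 leave as dinitrogen, `N#N`. The other product, `Cc1ccnnc1C`, is a six-membered ring with methyl groups on adjacent carbons. As drawn, from left to right, this step is a retro-Diels-Alder loss of dinitrogen from the bicyclic adduct of an azine and an alkyne.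

The forecaster reasoned that the triple bond of dinitrogen and the aromatic ring of the product should make the reaction energy negative. It reasoned that the developing triple bond and the developing ring should already stabilize the saddle point and that the methyl group on C7 should weaken C7-N9 and lower the barrier slightly.

The setting, unless another is named: electronic energy, ωB97M-V/def2-TZVP//B3LYP-D3(BJ)/def2-SVP, the gas phase, with a barrier measured from the reactant at its lowest located minimum. The barrier itself comes out as a 1.9 kcal/mol barrier at ωB97M-V/def2-TZVP//B3LYP-D3(BJ)/def2-SVP in the gas phase, in electronic energy, above the reactant at its lowest located minimum. The blind forecast of 20.0 kcal/mol for the barrier in electronic energy above the reactant at its lowest located minimum at ωB97M-V/def2-TZVP//B3LYP-D3(BJ)/def2-SVP in the gas phase lies 18.1 kcal/mol over the calculated value.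

Now the kind of energy, starting from this bare electronic value. Next in line is zero-point energy, with a 1.2 kcal/mol barrier at ωB97M-V/def2-TZVP//B3LYP-D3(BJ)/def2-SVP in the gas phase, in electronic energy with zero-point energy, above the reactant at its lowest located minimum. Enthalpy gives a 1.1 kcal/mol barrier at ωB97M-V/def2-TZVP//B3LYP-D3(BJ)/def2-SVP in the gas phase, in enthalpy, above the reactant at its lowest located minimum. For free energy the calculation has a 1.2 kcal/mol barrier at ωB97M-V/def2-TZVP//B3LYP-D3(BJ)/def2-SVP in the gas phase, in free energy (harmonic, 1 atm), above the reactant at its lowest located minimum. A change of standard state gives a 1.2 kcal/mol barrier at ωB97M-V/def2-TZVP//B3LYP-D3(BJ)/def2-SVP in the gas phase, in free energy (harmonic, 1 M), above the reactant at its lowest located minimum. The treatment of low modes after Grimme gives each vibration an entropy between that of a harmonic oscillator and that of a free rotor, the closer to the rotor the softer the vibration, while zero-point energy and enthalpy stay harmonic. With that treatment the value is a 1.2 kcal/mol barrier at ωB97M-V/def2-TZVP//B3LYP-D3(BJ)/def2-SVP in the gas phase, in free energy (low modes after Grimme, 1 atm), above the reactant at its lowest located minimum. The same treatment at the other standard state gives a 1.2 kcal/mol barrier at ωB97M-V/def2-TZVP//B3LYP-D3(BJ)/def2-SVP in the gas phase, in free energy (low modes after Grimme, 1 M), above the reactant at its lowest located minimum. For the method of the geometries, the barrier, counted from the reactant at its lowest located minimum, moves by 0.7 kcal/mol when free energy (harmonic, 1 atm) takes the place of electronic energy at B3LYP-D3(BJ)/def2-SVP in the gas phase: the two values count as about the same.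

From where is the barrier counted? A second starting point yields a 1.9 kcal/mol barrier at ωB97M-V/def2-TZVP//B3LYP-D3(BJ)/def2-SVP in the gas phase, in electronic energy, above the minimum at the reactant end of the path.

Where the step leads is told by the reaction energy. The geometry method has a -62.7 kcal/mol reaction energy at B3LYP-D3(BJ)/def2-SVP in the gas phase, in electronic energy, between the minima at the two ends of the path. The path has a -63.8 kcal/mol reaction energy at ωB97M-V/def2-TZVP//B3LYP-D3(BJ)/def2-SVP in the gas phase, in electronic energy, between the minima at the two ends of the path. The separated molecules show a -61.7 kcal/mol reaction energy at ωB97M-V/def2-TZVP//B3LYP-D3(BJ)/def2-SVP in the gas phase, in electronic energy, between the separate, relaxed molecules of the two sides. As for the whole step, the blind forecast of -72.0 kcal/mol for the reaction energy in electronic energy between the separate, relaxed molecules of the two sides at ωB97M-V/def2-TZVP//B3LYP-D3(BJ)/def2-SVP in the gas phase lies 10.3 kcal/mol under the calculated value.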